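Start with the frontier orbitals of the two molecules: partner A is `[cH:6]1cn[c:1](C2OCCO2)[n:4][n:7]1`, which bears C1, N4, C6 and N7, and partner B is `[CH:8]#[C:5]OC`, which bears C5 and C8. The calculation places the HOMO of partner A at -6.7 eV at B3LYP-D3(BJ)/def2-SVP and the LUMO of partner A at -2.3 eV at B3LYP-D3(BJ)/def2-SVP. For partner B it places the HOMO of partner B at -6.6 eV at B3LYP-D3(BJ)/def2-SVP and the LUMO of partner B at 1.3 eV at B3LYP-D3(BJ)/def2-SVP. Across the two partners, the gap from the HOMO of partner B to the LUMO of partner A at B3LYP-D3(BJ)/def2-SVP, 4.3 eV, is smaller than the gap from the HOMO of partner A to the LUMO of partner B at B3LYP-D3(BJ)/def2-SVP, 8.0 eV.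

What do these two molecules become? The step as drawn is `c1n[c:1](C2OCCO2)[n:4][n:7][cH:6]1.CO[C:5]#[CH:8]>>CO[c:5]1[c:1](C2OCCO2)nc[cH:6][cH:8]1.[N:4]#[N:7]`. As drawn, from left to right, this step is a Diels-Alder reaction of a triazine or pyridazine with an alkyne in which dinitrogen leaves in the same kinetic step. From the saddle point the path followed at this level leads down to the aromatic ring and dinitrogen and passes the bicyclic adduct's geometry without stopping at a minimum.

The drawn structures settle the bookkeeping. Two bonds form, C6-C8 and C1-C5, and they join the two alkyne carbons of partner B to two ring carbons of partner A. Two bonds break, C6-N7 and N4-C1, and N4 and N7, neighbours in the ring, leave as dinitrogen. C1 carries the ring with two oxygens and C6 a hydrogen; C5 carries the methoxy group and C8 a hydrogen.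

The two alkyne carbons differ, then. Do C6-C8 and C1-C5 grow at one pace, and how much have the ring bonds C6-N7 and N4-C1 given way by the time the saddle point is reached?

The optimised saddle point has lengths of 2.02 Å for C6-C8 and 2.41 Å for C1-C5 and 1.39 Å for C6-N7 and 1.37 Å for N4-C1 at the transition state. The ring bonds come from C6-N7 at 1.33 Å at the reactant end of the path and N4-C1 at 1.34 Å. In the new ring, the two new bonds close at C6-C8 at 1.39 Å at the product end of the path and C1-C5 at 1.41 Å.

Lengths give the geometry; bond orders give the progress. The bond orders are of Wiberg's kind, in the IAO basis and the charges are IAO charges, at B3LYP-D3(BJ)/def2-SVP. The bond order of C6-C8 at the transition state, 0.43, is larger than that of C1-C5, 0.22, and the bond order of C6-N7 at the transition state, 1.23, and that of N4-C1, 1.27, are about the same. On average the four forming and breaking bonds stand at 19% of their change in bond order at the transition state, and the saddle point is early. Along the path C6-C8 changes before C6-N7, and along the path C1-C5 changes before N4-C1. Along the path C6-N7 and N4-C1 change together. The path runs in two stages through a single transition state, with no minimum between them.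

Which way has charge moved by the time the saddle point is reached? Partner B has given up 0.13 e of charge at the transition state, and partner A has taken up 0.13 e of charge at the transition state. For C8, the path begins with a charge of -0.34 e on C8 at the reactant end of the path and arrives at a charge of -0.27 e on C8 at the transition state. For C1, it begins with a charge of 0.21 e on C1 at the reactant end of the path and arrives at a charge of 0.15 e on C1 at the transition state.

How high is that saddle point, and where does the step end? The setting, unless another is named: electronic energy, ωB97M-V/def2-TZVP//B3LYP-D3(BJ)/def2-SVP, the gas phase, with a barrier measured from the complex of the two partners. Reaching the saddle point costs a 30.0 kcal/mol barrier above the complex of the two partners, in electronic energy at ωB97M-V/def2-TZVP//B3LYP-D3(BJ)/def2-SVP in the gas phase. The path closes with a reaction energy of -102.9 kcal/mol between the minima at the two ends of the path, in electronic energy at ωB97M-V/def2-TZVP//B3LYP-D3(BJ)/def2-SVP in the gas phase.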